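`[RhH2+:5]<-1<-2(<-[P:6](C)(CC[P:1]2(C)C)C)(<-[OH:8]C)<-[CH2:4]=[CH:2]1[C@]1([C@@H]([O:3]1)C[C@H]1C(CC[C@@H]2[C@]1(C)CCC[C@@]2(C(=O)O)C)=C)C`

My organic partner is a vinyl epoxide, hung on a fused carbocycle that also carries a carboxylic acid and an exocyclic methylene. Its vinyl carbons C2 and C4 sit side-on on Rh5. Here is the step.

`[RhH2+:5]<-1<-2(<-[P:6](C)(CC[P:1]2(C)C)C)(<-[OH:8]C)<-[CH2:4]=[CH:2]1[C@]1([C@@H]([O:3]1)C[C@H]1C(CC[C@@H]2[C@]1(C)CCC[C@@]2(C(=O)O)C)=C)C>>[RhH+:5]<-1(<-[P:1](C)(CC[P:6]1(C)C)C)(<-[OH:8]C)[C@@H:2]([CH3:4])[C@]1([C@@H]([O:3]1)C[C@H]1C(CC[C@@H]2[C@]1(C)CCC[C@@]2(C(O)=O)C)=C)C`

What happens here is an insertion of an alkene into one rhodium-hydrogen bond of a cationic dihydride. An arrow in the drawing marks a ligand atom that lends electrons to the metal, and arrows from neighbouring carbons stand together for one side-on hold. A neural network potential named OrbMol v2 gave structures and energies. I look at the metal first. In the starting complex Rh5 carries bis(dimethylphosphino)ethane and methanol. Beside them sit H5 and an unnamed hydrogen. The complex carries a single positive charge in all, and no counterion was included.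

Now the atoms that move. C4-H5 forms, and Rh5-H5 and Rh5-C4 pass into an agostic contact. C2 stays on Rh5, and C4 ends as a methyl group carrying the former H5. The epoxide ring survives the step, as do the exocyclic methylene and the acid. H8 sits on the methanol oxygen, and O3 is the epoxide oxygen.

A few things stay open for me. Is the alkene ready for H5 before anything moves? Does H5 leave the metal entirely? How far has H5 gone toward C4 along the way? Does H8 reach toward O3?

I take them in turn. At the start the alkene is already lined up with the bond from Rh5 to H5. At the start Rh5-H5 is 1.58 Å, at the saddle point 1.63 Å, at the end 1.85 Å. Rh5-C4 is 2.26 Å at the start, 2.23 Å in the transition state and 2.32 Å at the end. Though it is not drawn, at the end H5 and C4 are still held by Rh5, an agostic contact. No length is given for C4-H5 at the saddle point, where the method is less sure. C4-H5 is 1.19 Å at the end. The alkene itself comes next. C2-C4 is 1.38 Å at the start, 1.43 Å in the transition structure and 1.50 Å at the end. At the transition state Rh5-C2 is 2.16 Å, at the end 2.08 Å. The phosphorus atoms P1 and P6 belong to one chelate ring on Rh5, and I follow each. Rh5-P1 passes from 2.36 Å through 2.31 Å in the transition state to 2.22 Å. Rh5-P6 is 2.26 Å at the start, 2.30 Å in the transition state and 2.35 Å at the end. Then the methanol. The distance H8···O3 passes from 2.0 Å at the start to 1.7 Å in the transition state and to 1.7 Å at the end.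

Now the energies. OrbMol v2 approximates ωB97M-V/def2-TZVPD, and a small network taught at that level on similar steps corrected the electronic energies. Zero-point energy is not part of the electronic energies, while a hydrogen moves in this step. Energies are gas-phase electronic energy, measured from the starting minimum. I read a 3.8 kcal/mol barrier. One initial conformer lies behind the barrier. The step ends 1.9 kcal/mol below its start, which leaves 5.7 kcal/mol for the reverse step. Forms with the ligands rearranged were not computed.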